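`C=C/[CH:8]=[N+:4](/C)[O-:1].C[C:5]([N+](=O)[O-])=[CH2:6]`

Start with the bonds, class. Two new bonds must be made: C8-C5 forms and O1-C6 forms. On the way, C8-N4 drops to a single bond, and C5-C6 drops to a single bond as well. Which molecules bring these atoms? C8, N4 and O1 come from `C=C/[CH:8]=[N+:4](/C)[O-:1]`, where C8 also carries a vinyl group and N4 a methyl group. C5 and C6 come from `C[C:5]([N+](=O)[O-])=[CH2:6]`, where C5 holds a methyl group and a nitro group and C6 is a methylene end. What do you get once both bonds are closed? You get `C=C[C@@H:8]1[N:4](C)[O:1][CH2:6][C@@:5]1(C)[N+](=O)[O-]`, a saturated ring of five atoms as drawn. At the saddle point the reacting atoms form a ring of five atoms, and its shape is endo.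

Where were the structures found? The saddle point and the minima on both sides were optimised at B3LYP-D3(BJ)/def2-SVP in the gas phase; every other level below is a single point on those structures. How high is the barrier there, and what does each of the other levels make of it? Before any energy, note the convention: what follows is electronic energy at B3LYP-D3(BJ)/def2-SVP in the gas phase wherever nothing else is named, with each barrier counted from the separated molecules.

For the geometry's own level the calculation finds a barrier of 3.2 kcal/mol in electronic energy above the separated molecules at B3LYP-D3(BJ)/def2-SVP in the gas phase. Now go through the remaining levels by name. The next one yields a barrier of 12.7 kcal/mol in electronic energy above the separated molecules at B3LYP/6-31G(d)//B3LYP-D3(BJ)/def2-SVP in the gas phase. With the dispersion term written into the name, you have a barrier of 3.2 kcal/mol in electronic energy above the separated molecules at B3LYP-D3(BJ)/6-31G(d)//B3LYP-D3(BJ)/def2-SVP in the gas phase. Then comes a barrier of 1.7 kcal/mol in electronic energy above the separated molecules at M06-2X/6-31G(d)//B3LYP-D3(BJ)/def2-SVP in the gas phase. After that you read a barrier of 7.1 kcal/mol in electronic energy above the separated molecules at M06-2X/def2-TZVP//B3LYP-D3(BJ)/def2-SVP in the gas phase. The list closes with a barrier of 10.6 kcal/mol in electronic energy above the separated molecules at ωB97X-D/def2-TZVP//B3LYP-D3(BJ)/def2-SVP in the gas phase.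

Which way, and by how much, does each level differ from the geometry's own? Take them in the same order. Set against B3LYP-D3(BJ)/def2-SVP, B3LYP/6-31G(d)//B3LYP-D3(BJ)/def2-SVP raises the barrier, counted from the separated molecules, by 9.5 kcal/mol, both in electronic energy in the gas phase. Set against B3LYP-D3(BJ)/def2-SVP, B3LYP-D3(BJ)/6-31G(d)//B3LYP-D3(BJ)/def2-SVP moves the barrier, counted from the separated molecules, by 0.1 kcal/mol, which counts as about the same, both in electronic energy in the gas phase. Set against B3LYP-D3(BJ)/def2-SVP, M06-2X/6-31G(d)//B3LYP-D3(BJ)/def2-SVP lowers the barrier, counted from the separated molecules, by 1.5 kcal/mol, both in electronic energy in the gas phase. Set against B3LYP-D3(BJ)/def2-SVP, M06-2X/def2-TZVP//B3LYP-D3(BJ)/def2-SVP raises the barrier, counted from the separated molecules, by 3.9 kcal/mol, both in electronic energy in the gas phase. Set against B3LYP-D3(BJ)/def2-SVP, ωB97X-D/def2-TZVP//B3LYP-D3(BJ)/def2-SVP raises the barrier, counted from the separated molecules, by 7.4 kcal/mol, both in electronic energy in the gas phase.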